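Good morning, everyone. Here is today's reaction, and I want you to begin with what sits on each reacting atom: `COC(=O)[N-:8][N+:3](C)=[CH2:2].CC[C:5]#[C:7]C>>CC[C:5]1=[C:7](C)[N:8](C(=O)OC)[N:3](C)[CH2:2]1`. What do you find on N8? The methoxycarbonyl group, joined through its carbonyl carbon, and N8 also carries a formal negative charge. Right beside it stands N3, with the formal positive charge, a methyl group and a double bond to C2. And C2 itself? It is a plain methylene end, with two hydrogens and no carbon substituent. Now look at the other molecule, `C[C:7]#[C:5]CC`. A triple bond joins C5 and C7. C5 bears an ethyl group and C7 bears a methyl group. Neither of these two carbons has a hydrogen on it, and their substituents differ by one carbon.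

As drawn, from left to right, this step is a 1,3-dipolar cycloaddition of an azomethine imine to an alkyne.

Which atoms meet? Follow the labels across the arrow, and you will see it at once. C2-C5 forms, joining the methylene end to the carbon that bears the ethyl group. N8-C7 forms, joining the nitrogen that bears the methoxycarbonyl group to the carbon that bears the methyl group. Those are the two new bonds, and no bond breaks outright. What happens to the bonds already there? C2-N3 drops to a single bond. C5-C7, a triple bond in the alkyne, stands as a double bond in the drawn product. The two nitrogens are bonded to each other on both sides of the arrow.

So what do you have at the end? You have `CC[C:5]1=[C:7](C)[N:8](C(=O)OC)[N:3](C)[CH2:2]1`, and this product holds a five-membered ring. Walk around it with me: C2, C5, C7, N8, N3, then back to C2. Every substituent is still on its original atom. N3 keeps its methyl group and N8 its methoxycarbonyl group, so the two ring nitrogens are both substituted. C5 keeps its ethyl group and C7 its methyl group, and these two sit on the double bond of the ring. C2 is now a ring methylene between N3 and C5. The product as drawn carries no formal charges. Where on the path does the saddle point of this step lie, and where does that place it among its class?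

At B3LYP-D3(BJ)/def2-SVP in the gas phase: electronic energies, counted from the complex of the two partners; a bond's progress is the share made of its change in Wiberg bond order between the path's two ends. The step has a barrier of 10.8 kcal/mol and a reaction energy of -54.2 kcal/mol. The saddle point in numbers: C2-C5 2.19 Å (bond order 0.32) and N8-C7 2.40 Å (bond order 0.21). There the two forming bonds have come 26% of their way on the mean; in its class, 57 steps computed alike, the median is 24% and eight of ten lie between 23% and 26%: this step lies at the upper edge of that span. Of these steps the half with a reaction energy of -58.7 kcal/mol or under has its saddle points at a median of 24%, the other half at 25%: in this class the two halves do not part clearly; this step is of the less downhill half. Three classes computed alike, in the order of their median reaction energies, each with that median and with the median of how far the bonds have come at its saddle points: this step's class, 57 steps: -58.7 kcal/mol, 24%; a transfer of two hydrogens from an amine borane to a carbonyl group, 97 steps: -15.3 kcal/mol, 38%; an electrocyclic ring opening of a cyclobutenone to a vinylketene, 632 steps: -1.5 kcal/mol, 59%.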